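Let us begin with the ring of atoms in which the bonds change, and put the whole reaction on the board: `CC(C)(C)/[CH:7]=[N+:8](/C)[O-:5].C[CH:3]=[CH2:2]>>CC(C)(C)[C@@H:7]1[N:8](C)[O:5][CH2:2][C@H:3]1C`. At the saddle point the reacting atoms form a ring of five: C7, N8, O5, C2 and C3.

The step drawn here, read from left to right, is a 1,3-dipolar cycloaddition of a nitrone to an alkene.

We read the left-hand side atom by atom. C7 carries a hydrogen and the tert-butyl group, and it stands double-bonded to N8. N8 holds a positive charge, a methyl group and O5, and O5 holds the negative charge. In the alkene, C2 is the methylene end of the double bond and C3 bears the methyl group. On the right-hand side, C7-C3 is a new bond and O5-C2 is a new bond, while C7-N8 and C3-C2 each drops to a single bond. The saddle point in front of us is endo, with the methyl group on C3 as the reference group.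

The saddle point and the minima on both sides are optimised at B3LYP-D3(BJ)/def2-SVP in gas phase. Every other level here is a single point on those geometries. We have two questions for the board. How high is this barrier at each level? And how far does each single point stand from the level of the geometry?

Unless something else is named, barriers are counted from the separated molecules and given in electronic energy, in the gas phase, at B3LYP-D3(BJ)/def2-SVP. The calculation gives a barrier that comes to 13.9 kcal/mol above the separated molecules, in electronic energy at B3LYP-D3(BJ)/def2-SVP in the gas phase. We take the other levels one functional after another, one basis set after another. The first single point carries a barrier that comes to 23.8 kcal/mol above the separated molecules, in electronic energy at B3LYP/def2-SVP//B3LYP-D3(BJ)/def2-SVP in the gas phase. Next comes a barrier that comes to 18.7 kcal/mol above the separated molecules, in electronic energy at B3LYP-D3(BJ)/def2-TZVP//B3LYP-D3(BJ)/def2-SVP in the gas phase. The remaining single point shows a barrier that comes to 15.2 kcal/mol above the separated molecules, in electronic energy at M06-2X/6-31G(d)//B3LYP-D3(BJ)/def2-SVP in the gas phase.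

Now the far end of the path. The product is `C[C@@H:3]1[CH2:2][O:5][N:8](C)[C@H:7]1C(C)(C)C`, a ring of five atoms as drawn, with N8 and O5 uncharged. What energy separates it from the two starting molecules? On the optimised geometries we start from a -28.1 kcal/mol reaction energy between the separate, relaxed molecules of the two sides, in electronic energy at B3LYP-D3(BJ)/def2-SVP in the gas phase. The first single point carries a -19.4 kcal/mol reaction energy between the separate, relaxed molecules of the two sides, in electronic energy at B3LYP/def2-SVP//B3LYP-D3(BJ)/def2-SVP in the gas phase. Next comes a -21.2 kcal/mol reaction energy between the separate, relaxed molecules of the two sides, in electronic energy at B3LYP-D3(BJ)/def2-TZVP//B3LYP-D3(BJ)/def2-SVP in the gas phase. The remaining single point shows a -38.7 kcal/mol reaction energy between the separate, relaxed molecules of the two sides, in electronic energy at M06-2X/6-31G(d)//B3LYP-D3(BJ)/def2-SVP in the gas phase.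

Back to the barrier, and to our second question, in the same order of levels. We take the dispersion term on its own: at B3LYP-D3(BJ)/def2-SVP, in electronic energy, the D3(BJ) dispersion term lowers the barrier, counted from the separated molecules, by 9.9 kcal/mol. Then we turn to the second single point: set against B3LYP-D3(BJ)/def2-SVP, B3LYP-D3(BJ)/def2-TZVP//B3LYP-D3(BJ)/def2-SVP raises the barrier, counted from the separated molecules, by 4.8 kcal/mol; both barriers are in electronic energy in the gas phase. And for the third one on the board, set against B3LYP-D3(BJ)/def2-SVP, M06-2X/6-31G(d)//B3LYP-D3(BJ)/def2-SVP raises the barrier, counted from the separated molecules, by 1.3 kcal/mol; both barriers are in electronic energy in the gas phase. Outside that comparison, ωB97M-V/def2-TZVP, which benchmarks usually find more accurate, gives this step a barrier of 19.0 kcal/mol and a reaction energy of -32.2 kcal/mol on the same geometries.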